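One group changes, and I fix it before anything else. In `C[CH:8]=[O:7]` the group on C8 is methyl. In `[CH2:8]=[O:7]` the group on C8 is hydrogen. The other molecule is `N#CC[C:1](=[O:2])[CH:9]=[C:4]=[O:3]` in both members.

Now I place the change. Two bonds form: O2-C8 and C4-O7. C8 is an atom that gains a bond. The varied group sits directly on that atom. In the product, C8 stands in the ring between O2 and O7. The ring as drawn has six atoms.

What does this swap do to the barrier? Which member comes out with the lower one, and by how much? What happens at C8 itself while the bonds form? Does anything change at C4, the atom that gains the other new bond?

I need energies now. The level is ωB97M-V/def2-TZVP//B3LYP-D3(BJ)/def2-SVP in the gas phase and the energies are given in electronic energy, unless something else is named; a barrier is counted from the separated molecules. The calculation gives a barrier for the methyl member of 2.1 kcal/mol in electronic energy above the separated molecules at ωB97M-V/def2-TZVP//B3LYP-D3(BJ)/def2-SVP in the gas phase. Next to it I set a barrier for the hydrogen member of 3.1 kcal/mol in electronic energy above the separated molecules at ωB97M-V/def2-TZVP//B3LYP-D3(BJ)/def2-SVP in the gas phase. Now the gap between them. The barrier in electronic energy above the separated molecules at ωB97M-V/def2-TZVP//B3LYP-D3(BJ)/def2-SVP in the gas phase of the methyl member lies 1.1 kcal/mol below that of the hydrogen member.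

I turn to the two transition states and read them bond by bond. The bond orders are of Wiberg's kind, in the IAO basis and the charges are IAO charges, at B3LYP-D3(BJ)/def2-SVP. The bond that ends on the changed atom is O2-C8, and I take it now. How much of its change has it made in each member? And what charges sit on C4 and O7, the atoms of the other new bond? The two members are about the same in the share of its change in bond order that O2-C8 has made, the charge on C4 and the charge on O7, all at the transition state. I take that as a finding and move on.

C8 itself carries the group. What charge sits there? In the optimised structures, the charge on C8 at the transition state of the hydrogen member, 0.17 e, is more negative than that at the transition state of the methyl member, 0.31 e. O2 is the atom at the other end of that new bond. What charge does it carry? The charge on O2 at the transition state of the hydrogen member, -0.43 e, is more positive than that at the transition state of the methyl member, -0.46 e.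

I go to C4-O7 now. How far has it come in each member? C4-O7 has covered 24% of the way to its product bond order at the transition state of the methyl member, and C4-O7 has covered 19% of the way to its product bond order at the transition state of the hydrogen member.

Where do the two saddle points lie on their paths? The transition state is early in both members.

Then the end of the step. Where does each member finish, measured from its starting molecules? In the calculation, the reaction energy in electronic energy between the separate, relaxed molecules of the two sides at ωB97M-V/def2-TZVP//B3LYP-D3(BJ)/def2-SVP in the gas phase for the hydrogen member, -33.0 kcal/mol, is lower than that for the methyl member, -31.0 kcal/mol.

One check remains. How far does the effect on the barrier hang on the level? I go back to the barrier with the geometry's own numbers: the barrier in electronic energy above the separated molecules at B3LYP-D3(BJ)/def2-SVP in the gas phase for the hydrogen member, -2.2 kcal/mol, is higher than that for the methyl member, -3.3 kcal/mol.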